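`CC(=O)[C:4]#[N+:6][N-:8]C.CCO[C:1]#[CH:9]`

I have two bonds to make, C4-C1 and N8-C9, in this step: `CC(=O)[C:4]#[N+:6][N-:8]C.CCO[C:1]#[CH:9]>>CCO[c:1]1[c:4](C(C)=O)[n:6][n:8](C)[cH:9]1`. No bond breaks outright. I go through the left side atom by atom. C4 carries the acetyl group and is triple-bonded to N6. N6 bears the formal plus charge. N8 bears the formal minus charge and the methyl group. In the other molecule, C1 carries the ethoxy group and is triple-bonded to C9, and C9 carries a hydrogen.

Now the right side. C4 is joined to C1 and N8 is joined to C9, so a five-membered ring closes through C1, C4, N6, N8 and C9. The acetyl group and the ethoxy group end up on neighbouring ring carbons. The methyl group stays on N8, and the hydrogen stays on C9. C4-N6 is triple on the left and a ring bond on the right; the same goes for C1-C9.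

As drawn, from left to right, this step is a 1,3-dipolar cycloaddition of a nitrile imine to an alkyne.

I commit to that drawing and turn to the energies. The geometries come from B3LYP-D3(BJ)/def2-SVP: the saddle point and the minima on both sides were optimised there. Every other level I use is a single point on those geometries. Two questions are open. How high is the barrier at the geometry's own level? How far does that number differ from level to level?

Energies are given in electronic energy at B3LYP-D3(BJ)/def2-SVP in the gas phase and a barrier is counted from the separated molecules, unless something else is named. The climb to the saddle point comes out as a 5.6 kcal/mol barrier at B3LYP-D3(BJ)/def2-SVP in the gas phase, in electronic energy, above the separated molecules. The whole step comes to a -115.0 kcal/mol reaction energy at B3LYP-D3(BJ)/def2-SVP in the gas phase, in electronic energy, between the separate, relaxed molecules of the two sides.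

Now the other levels, one at a time. I start with B3LYP/def2-SVP, which shares its basis set with the geometry's own level. On those same geometries the climb comes out as a 12.0 kcal/mol barrier at B3LYP/def2-SVP//B3LYP-D3(BJ)/def2-SVP in the gas phase, in electronic energy, above the separated molecules. The whole step comes to a -108.8 kcal/mol reaction energy at B3LYP/def2-SVP//B3LYP-D3(BJ)/def2-SVP in the gas phase, in electronic energy, between the separate, relaxed molecules of the two sides. In electronic energy in the gas phase, the change from B3LYP-D3(BJ)/def2-SVP to B3LYP/def2-SVP//B3LYP-D3(BJ)/def2-SVP raises the barrier, counted from the separated molecules, by 6.4 kcal/mol.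

I move on to another basis set, with B3LYP/6-31G(d). Here I read a 10.6 kcal/mol barrier at B3LYP/6-31G(d)//B3LYP-D3(BJ)/def2-SVP in the gas phase, in electronic energy, above the separated molecules. For the whole step I note a -109.1 kcal/mol reaction energy at B3LYP/6-31G(d)//B3LYP-D3(BJ)/def2-SVP in the gas phase, in electronic energy, between the separate, relaxed molecules of the two sides. In electronic energy in the gas phase, the change from B3LYP-D3(BJ)/def2-SVP to B3LYP/6-31G(d)//B3LYP-D3(BJ)/def2-SVP raises the barrier, counted from the separated molecules, by 5.0 kcal/mol.

One functional remains, in PBE0-D3(BJ)/def2-TZVP, and it comes with its own basis set. The saddle point now stands at an 8.2 kcal/mol barrier at PBE0-D3(BJ)/def2-TZVP//B3LYP-D3(BJ)/def2-SVP in the gas phase, in electronic energy, above the separated molecules. The whole step comes to a -117.9 kcal/mol reaction energy at PBE0-D3(BJ)/def2-TZVP//B3LYP-D3(BJ)/def2-SVP in the gas phase, in electronic energy, between the separate, relaxed molecules of the two sides. In electronic energy in the gas phase, the change from B3LYP-D3(BJ)/def2-SVP to PBE0-D3(BJ)/def2-TZVP//B3LYP-D3(BJ)/def2-SVP raises the barrier, counted from the separated molecules, by 2.6 kcal/mol.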